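Which bonds have to be made and which have to be broken in the step `N[C:3](N)=[NH:7].C[C:8](=O)[NH2:9]>>C[C:8](=O)[NH:7][C:3](N)(N)[NH2:9]`? C3-N9 and N7-C8 form, and C8-N9 breaks. By its class are meant the steps of two public data sets, computed anew, that share its pattern of bonds formed, broken and changed in order between the same elements.

What are the two molecules, and what sits at their reacting atoms? One is guanidine, `[NH:7]=[C:3](N)N`. Its central carbon, C3, carries two amino groups and is doubly bonded to N7, and N7 bears one hydrogen. The other is acetamide, `C[C:8]([NH2:9])=O`. Its carbonyl carbon, C8, carries a methyl group, a doubly bonded oxygen and N9, and N9 bears two hydrogens.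

What does each reacting atom do as drawn? N9 parts from C8 and becomes attached to C3, while N7 becomes attached to C8. The double bond C3-N7 drops to a single bond. The two amino groups on C3 stay in place, as do the methyl group and the oxygen on C8. No hydrogen changes its nitrogen: N7 keeps its one, and N9 keeps its two.

How are the reacting atoms arranged at the saddle point? There they form a ring of four atoms, made up of C3, N7, C8 and N9.

What comes out of the step? The two molecules become one, `C[C:8](=O)[NH:7][C:3](N)(N)[NH2:9]`, and no fragment is split off. N7 now links C3 to the acetyl carbon C8. C3 now bears four nitrogens, all through single bonds: the two original amino groups, N7, and N9 with its two hydrogens.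

Barriers from the separated molecules, in electronic energy, in the gas phase, on geometries optimised at B3LYP-D3(BJ)/def2-SVP.

From B3LYP/def2-SVP to B3LYP-D3(BJ)/def2-SVP this step's barrier goes from 43.5 kcal/mol to 37.5 kcal/mol: by -6.0 kcal/mol. That move has a median of -6.7 kcal/mol in its class (106 steps computed alike) and runs from -8.1 kcal/mol to -5.1 kcal/mol in eight of ten: this step lies inside that span. What to allow for on a next step of this class computed alike: 1.6 kcal/mol around the barrier at B3LYP/def2-SVP with the class's median added, as in eight of ten or more of these steps. For this step too the sum came within the allowance: 36.8 kcal/mol, 0.7 kcal/mol from its barrier at B3LYP-D3(BJ)/def2-SVP; without the median added the miss is 6.0 kcal/mol; this step is one of the 106 steps counted.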